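`C[C@@:3]1(CC#N)[CH2:9][CH:7]=[N:2]1`

One group is exchanged between these two molecules, and it sits on C3: the cyanomethyl member `C[C@@:3]1(CC#N)[CH2:9][CH:7]=[N:2]1` has a cyanomethyl group there, the acetoxy member `CC(=O)O[C@:3]1(C)[CH2:9][CH:7]=[N:2]1` an acetoxy group. Both are four-membered rings of N2, C3, C9 and C7, with a double bond between C7 and N2, a methylene group at C9 and a methyl group on C3. In the cyanomethyl member the atom of the varied group joined to C3 is a methylene carbon that bears the cyano group; in the acetoxy member it is an oxygen atom that bears the carbonyl carbon.

The ring opening is drawn for the cyanomethyl member as `C[C@@:3]1(CC#N)[CH2:9][CH:7]=[N:2]1>>C/[C:3](CC#N)=[N:2]\[CH:7]=[CH2:9]`, and for the acetoxy member as `CC(=O)O[C@:3]1(C)[CH2:9][CH:7]=[N:2]1>>CC(=O)O/[C:3](C)=[N:2]/[CH:7]=[CH2:9]`. C9-C3 breaks, N2-C3 rises to a double bond, C9-C7 rises to a double bond and C7-N2 drops to a single bond. The varied group stands directly on an atom that loses a bond. How high is the barrier to this opening in each member? Where does each step end?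

The setting, unless another is named: electronic energy, ωB97M-V/def2-TZVP//B3LYP-D3(BJ)/def2-SVP, the gas phase, with a barrier measured from the reactant at its lowest located minimum. In the calculation, going from the acetoxy member to the cyanomethyl member raises the barrier in electronic energy above the reactant at its lowest located minimum at ωB97M-V/def2-TZVP//B3LYP-D3(BJ)/def2-SVP in the gas phase by 7.1 kcal/mol, from 33.3 kcal/mol to 40.4 kcal/mol.

Now the transition states. By bond order is meant the Wiberg bond order in the IAO basis, at B3LYP-D3(BJ)/def2-SVP. C9-C3 is the bond drawn as breaking, and C3 is the carbon that carries the varied group. How far has C9-C3 come in each member? Set beside each other, the share of its change in bond order that C9-C3 has made at the transition state of the acetoxy member, 50%, and that at the transition state of the cyanomethyl member, 48%, are about the same. Along the path, the transition state is central in both members.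

For the end of each step, the reaction energy in electronic energy between the reactant and the product, each at its lowest located minimum at ωB97M-V/def2-TZVP//B3LYP-D3(BJ)/def2-SVP in the gas phase for the cyanomethyl member, -2.3 kcal/mol, is higher than that for the acetoxy member, -4.7 kcal/mol. Returning to the barrier for the same pair, the barrier in electronic energy above the reactant at its lowest located minimum at B3LYP-D3(BJ)/def2-SVP in the gas phase for the acetoxy member, 28.8 kcal/mol, is lower than that for the cyanomethyl member, 36.6 kcal/mol.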